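`CO[C:8](=[O:3])[N:5](C)[SiH3:4]`

Si4-O3 to be made, Si4-N5 to be broken: which atoms carry these bonds in `CO[C:8](=[O:3])[N:5](C)[SiH3:4]>>CO/[C:8]([O:3][SiH3:4])=[N:5]\C`? As drawn, from left to right, this step is a 1,3-shift of a silyl group from nitrogen to oxygen.

What sits at these atoms in the reactant? The reactant is a carbamate. Si4 bears three hydrogens and is joined to the rest of the molecule through N5. N5 also bears a methyl group and is singly bonded to the carbonyl carbon C8. C8 bears a methoxy group and is doubly bonded to O3.

What does the product have that the reactant lacks? Its silyl group stands on O3 through the new Si4-O3 bond. N5-C8 rises to a double bond, and C8-O3 drops to a single bond. N5 now bears the methyl group and that double bond alone, and C8 bears the methoxy group, O3 and N5.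

Gas phase, electronic energies, barriers from the reactant at its lowest located minimum; the geometries come from B3LYP-D3(BJ)/def2-SVP. Between B3LYP-D3(BJ)/def2-SVP and B3LYP-D3(BJ)/def2-TZVP this step's barrier moves by -0.7 kcal/mol: from 20.3 kcal/mol to 19.6 kcal/mol. The 185 steps of its class computed alike show -0.5 kcal/mol in the median for that change, eight of ten between -0.9 kcal/mol and -0.2 kcal/mol: this step lies inside that span. What to allow for on a next step of this class computed alike: 0.4 kcal/mol around the barrier at B3LYP-D3(BJ)/def2-SVP with the class's median added, as in eight of ten or more of these steps. Taken as it is, this step's barrier at B3LYP-D3(BJ)/def2-SVP misses the one at B3LYP-D3(BJ)/def2-TZVP by 0.7 kcal/mol; with the median added it reads 19.8 kcal/mol and misses by 0.2 kcal/mol: within the allowance. The 185 steps counted include this step.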